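Take the drawing and ask what sits on the reacting atoms: `CCC[C@H:5]1[CH2:1][O:2][C:8]1=O>>CCC[CH:5]=[CH2:1].O=[C:8]=[O:2]`. The step drawn here, read from left to right, is a loss of carbon dioxide from a beta-lactone ([2+2] cycloreversion to an alkene). What is the reactant? It is a four-membered ring of C5, C1, O2 and C8. C5 carries a propyl chain and one hydrogen, and it is the stereocentre of the molecule. C1 is a methylene carbon. O2 is the ring oxygen. C8 is the carbonyl carbon, with its carbonyl oxygen outside the ring. What do you have on the right? You have an alkene, with a methylene end at C1 and the propyl chain on C5, and carbon dioxide, built from C8, O2 and the carbonyl oxygen. Which bonds change? C5-C8 breaks, and C1-O2 breaks. C5-C1 rises to a double bond, and O2-C8 rises to a double bond. Barriers are heights above the reactant at its lowest located minimum; one level serves throughout, B3LYP-D3(BJ)/def2-SVP, and the energies are electronic; the geometries are those optimised in the gas phase, and a solvent model enters by single-point energies on them. This step has a barrier of 40.7 kcal/mol in the gas phase and one of 39.8 kcal/mol in a conductor-like polarizable continuum model of toluene: the change of medium shifts the barrier by -0.9 kcal/mol. In the class as counted, 172 steps, the barrier shifts by a median of -2.1 kcal/mol, in eight of ten steps by -3.5 kcal/mol to -0.3 kcal/mol; this step belongs to those counted and lies within that span. If a further step of this class is in question, the barrier in the gas phase less 2.1 kcal/mol serves as the estimate of the one in the conductor-like model of toluene; the margin that goes with the estimate is 1.8 kcal/mol, the farthest that the span runs from its median; the margin is on the shift alone, not on how true the continuum model is; at 1.8 kcal/mol the margin is over half of the median's 2.1 kcal/mol: the rule says which way the barrier shifts rather than how far. Carried out on this step, the rule gives 40.7 kcal/mol less 2.1 kcal/mol, that is 38.6 kcal/mol, and the calculation in the conductor-like model of toluene has 39.8 kcal/mol, a distance of 1.2 kcal/mol, inside the margin; had nothing been taken off, only 0.9 kcal/mol would lie between the two: this step is served better without the rule.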